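Let's put the whole step on the board: `CC(C)C/[CH:3]=[CH:4]/[CH2:6][Si:7](F)(F)F>>CC(C)C[C@@H:3]([CH:4]=[CH2:6])[Si:7](F)(F)F`. We start on the left. Si7 carries three fluorines and is bonded to the methylene carbon C6. C6 is joined to C4, and C4 is double-bonded to C3. C3 carries one hydrogen and an isobutyl group. On the right, Si7 with its three fluorines is bonded to C3, the carbon bearing the isobutyl group, and C4 and C6 now form a terminal vinyl group.

As drawn, from left to right, this step is a 1,3-silyl shift of an allylsilane.

Reading across the arrow, Si7-C6 breaks and Si7-C3 forms. C4-C3 drops to a single bond, and C6-C4 rises to a double bond. That leaves us with several open questions. How far is the silicon from each carbon at the saddle point? How much bonding does it keep to each? Does charge move along the carbon chain? And how high is the climb?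

We begin with the ends of the path, where the calculation has Si7-C6 measuring 1.85 Å at the reactant end of the path and Si7-C3 measuring 1.86 Å at the product end of the path. The optimised saddle point has lengths of 2.16 Å for Si7-C3 and 2.17 Å for Si7-C6 at the transition state.

Now for the bonding at that structure. Here charges are IAO charges and bond orders are Wiberg bond orders in the IAO basis, at B3LYP-D3(BJ)/def2-SVP. Silicon's two contacts show an Si7-C3 bond order of 0.36 at the transition state and an Si7-C6 bond order of 0.36. Along the carbon chain we read a C6-C4 bond order of 1.28 and a C4-C3 bond order of 1.28. How far has the step come overall? On average the two forming and breaking bonds stand at 51% of their change in bond order. The saddle point is central, and the path has a single stage.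

What about the charges? For the migrating silicon, we find 1.77 e on Si7 at the reactant end of the path and 1.77 e on Si7 at the transition state. At the departure carbon, we have -0.58 e on C6 at the reactant end of the path and -0.48 e on C6 at the transition state. At the arrival carbon, we have -0.13 e on C3 at the reactant end of the path and -0.30 e on C3 at the transition state.

That brings us to the energies. We take this as the setting, unless another is named: free energy (low modes after Grimme, 1 atm), ωB97M-V/def2-TZVP//B3LYP-D3(BJ)/def2-SVP, the gas phase, with a barrier measured from the reactant at its lowest located minimum. For the height of the climb, the calculation gives a 47.2 kcal/mol barrier at ωB97M-V/def2-TZVP//B3LYP-D3(BJ)/def2-SVP in the gas phase, in free energy (low modes after Grimme, 1 atm), above the reactant at its lowest located minimum. And where does the step end? We arrive at a reaction energy of 3.5 kcal/mol at ωB97M-V/def2-TZVP//B3LYP-D3(BJ)/def2-SVP in the gas phase, in free energy (low modes after Grimme, 1 atm), between the reactant and the product, each at its lowest located minimum.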